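One bond forms and two break in `CCC[C:5]1([N+:8](=[O:7])[O-:2])CCC[CH2:4]1>>CCC[C:5]1=[CH:4]CCC1.[N:8](=[O:7])[OH:2]`: H4-O2 forms, while H4-C4 and C5-N8 break. The step drawn here, read from left to right, is a five-centre loss of nitrous acid from a nitroalkane. The reactant is a five-membered carbocycle with a propyl chain and a nitro group on the same ring carbon. That carbon is C5, and the nitro group is attached to it through N8. The ring neighbour C4 carries H4, which ends up on O2, the oxygen with the formal negative charge. C4-C5 rises to a double bond, and the ring stays closed. The drawing itself carries no energy, and that leaves the open questions. How high is the saddle point of this step? When one speaks of the barrier, which kind of energy is meant? And how far does the figure move from one level of theory to another?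

Unless the sentence names something else, read every energy as electronic energy at ωB97M-V/def2-TZVP on geometries from B3LYP-D3(BJ)/def2-SVP in the gas phase and every barrier as measured from the reactant at its lowest located minimum. On that footing the calculation gives a barrier of 42.9 kcal/mol above the reactant at its lowest located minimum, in electronic energy at ωB97M-V/def2-TZVP//B3LYP-D3(BJ)/def2-SVP in the gas phase. The zero-point term comes in next, with a barrier of 37.7 kcal/mol above the reactant at its lowest located minimum, in electronic energy with zero-point energy at ωB97M-V/def2-TZVP//B3LYP-D3(BJ)/def2-SVP in the gas phase. Thermal terms then lead to a barrier of 37.9 kcal/mol above the reactant at its lowest located minimum, in enthalpy at ωB97M-V/def2-TZVP//B3LYP-D3(BJ)/def2-SVP in the gas phase. The step of entering the free energy brings a barrier of 37.9 kcal/mol above the reactant at its lowest located minimum, in free energy (harmonic, 1 atm) at ωB97M-V/def2-TZVP//B3LYP-D3(BJ)/def2-SVP in the gas phase. Treating the low modes after Grimme yields a barrier of 37.5 kcal/mol above the reactant at its lowest located minimum, in free energy (low modes after Grimme, 1 atm) at ωB97M-V/def2-TZVP//B3LYP-D3(BJ)/def2-SVP in the gas phase. The standard state of a free energy for a dissolved species is the fixed reference concentration at which that species is counted. With that reference, the harmonic treatment stands at a barrier of 37.9 kcal/mol above the reactant at its lowest located minimum, in free energy (harmonic, 1 M) at ωB97M-V/def2-TZVP//B3LYP-D3(BJ)/def2-SVP in the gas phase. The low-mode treatment stands at a barrier of 37.5 kcal/mol above the reactant at its lowest located minimum, in free energy (low modes after Grimme, 1 M) at ωB97M-V/def2-TZVP//B3LYP-D3(BJ)/def2-SVP in the gas phase. One comparison stays at the level of the geometries themselves: the barrier, counted from the reactant at its lowest located minimum, falls by 5.0 kcal/mol when free energy (harmonic, 1 atm) takes the place of electronic energy at B3LYP-D3(BJ)/def2-SVP in the gas phase.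

The other axis is the level of theory, with the structures held fixed. The barrier in electronic energy above the reactant at its lowest located minimum in the gas phase, always with the saddle point and the minima on both sides as optimised at B3LYP-D3(BJ)/def2-SVP, comes to 40.0 kcal/mol at B3LYP-D3(BJ)/def2-SVP, 37.8 kcal/mol at B3LYP-D3(BJ)/def2-TZVP, 40.8 kcal/mol at PBE0-D3(BJ)/def2-TZVP, 42.6 kcal/mol at ωB97X-D/6-311+G(d,p) and 42.9 kcal/mol at ωB97M-V/def2-TZVP. With the functional kept and the basis set changed, set against B3LYP-D3(BJ)/def2-SVP, B3LYP-D3(BJ)/def2-TZVP//B3LYP-D3(BJ)/def2-SVP lowers the barrier, counted from the reactant at its lowest located minimum, by 2.2 kcal/mol; both barriers are in electronic energy in the gas phase. With the functional changed as well, set against B3LYP-D3(BJ)/def2-SVP, PBE0-D3(BJ)/def2-TZVP//B3LYP-D3(BJ)/def2-SVP moves the barrier, counted from the reactant at its lowest located minimum, by 0.8 kcal/mol: the two values count as about the same; both barriers are in electronic energy in the gas phase. For the remaining pair, set against B3LYP-D3(BJ)/def2-SVP, ωB97X-D/6-311+G(d,p)//B3LYP-D3(BJ)/def2-SVP raises the barrier, counted from the reactant at its lowest located minimum, by 2.6 kcal/mol; both barriers are in electronic energy in the gas phase.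

The path leads to `CCCC1=CCCC1` and `O=NO`. The step has a 16.6 kcal/mol reaction energy between the minima at the two ends of the path, in electronic energy at B3LYP-D3(BJ)/def2-SVP in the gas phase. The calculation also finds a 14.0 kcal/mol reaction energy between the minima at the two ends of the path, in electronic energy at ωB97M-V/def2-TZVP//B3LYP-D3(BJ)/def2-SVP in the gas phase.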